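`CCC(=O)c1cccc[n:8]1.C[C:6]1(C(F)(F)F)[O:9][O:2]1`

Three bonds define this step: N8-O9 has to form, while O9-O2 and O9-C6 have to break. The reaction as drawn is `CCC(=O)c1cccc[n:8]1.C[C:6]1(C(F)(F)F)[O:9][O:2]1>>CCC(=O)c1cccc[n+:8]1[O-:9].C[C:6](C(F)(F)F)=[O:2]`. The step drawn here, read from left to right, is an oxidation of a pyridine at nitrogen to its N-oxide by a dioxirane.

Two molecules stand on the left. In `CCC(=O)c1cccc[n:8]1`, N8 belongs to a six-membered ring, and a ring carbon bonded to N8 carries a propanoyl side chain with its ketone group. In `C[C:6]1(C(F)(F)F)[O:9][O:2]1`, C6, O9 and O2 make up a three-membered ring, and C6 also bears a methyl group and a trifluoromethyl group. O9 is bonded to two atoms in that ring and to one atom, N8, on the right of the arrow. In `CCC(=O)c1cccc[n+:8]1[O-:9]`, N8 has a formal positive charge and O9 a formal negative charge. The remaining oxygen, O2, stays on C6 in `C[C:6](=[O:2])C(F)(F)F`, where O2-C6 rises to a double bond, and the three-membered ring is gone. The side chain on the six-membered ring appears unchanged on both sides, and C6 keeps its methyl and trifluoromethyl groups. O9 is therefore the atom that travels, from C6 and O2 to N8.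

Two conventions apply to all that comes next. Unless the sentence names something else, read every energy as electronic energy at B3LYP-D3(BJ)/def2-SVP in the gas phase and every barrier as measured from the complex of the two partners. The bond orders are of Wiberg's kind, in the IAO basis.

The bonds to look at are N8-O9, O9-O2 and O9-C6, all three at O9. In the calculation, once 23% of the stretch of the path in which the bonds change lies behind, the electronic energy at B3LYP-D3(BJ)/def2-SVP in the gas phase has come to 10.0 kcal/mol above the complex of the two partners; N8-O9 measures 2.02 Å (bond order 0.28), O9-O2 measures 1.75 Å (0.66), O9-C6 measures 1.39 Å (0.91).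

How high is the barrier of this step? The calculation arrives at a barrier that comes to 12.1 kcal/mol in electronic energy above the complex of the two partners at B3LYP-D3(BJ)/def2-SVP in the gas phase. Beside it stands a barrier that comes to 22.1 kcal/mol in electronic energy above the complex of the two partners at ωB97M-V/def2-TZVP//B3LYP-D3(BJ)/def2-SVP in the gas phase.

Where does the transition state lie? 40% of the stretch of the path in which the bonds change lies before the transition state. How far have the three bonds moved there? The three forming and breaking bonds have made 36% of their change in bond order at the transition state, on average: by that measure (under 40% early, over 60% late) it is early; where it lies on the way, in per cent of the stretch, is another measure.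

Do O9-O2 and O9-C6 change together or one after the other? Along the path O9-C6 lags behind O9-O2. O9-O2 is half changed at 37% of the stretch of the path in which the bonds change, and O9-C6 is half changed at 61% of that stretch. Which stands further on at the transition state, N8-O9 or O9-C6? At the transition state, N8-O9 is further along than O9-C6. And how does O9-O2 stand beside N8-O9? O9-O2 is further along than N8-O9 at the transition state. Along the path the bonds change in one stage.

Again the bonds to read are N8-O9, O9-O2 and O9-C6, and once 75% of the stretch of the path in which the bonds change lies behind, the electronic energy at B3LYP-D3(BJ)/def2-SVP in the gas phase has come to 16.7 kcal/mol below the complex of the two partners; N8-O9 measures 1.34 Å (bond order 1.12), O9-O2 measures 2.34 Å (0.09), O9-C6 measures 1.86 Å (0.27). At 75% of that stretch the path is not yet at its end: the energy there lies 19.2 kcal/mol above the minimum at the product end of the path. The path has a reaction energy that comes to -35.9 kcal/mol in electronic energy between the minima at the two ends of the path at B3LYP-D3(BJ)/def2-SVP in the gas phase. B3LYP-D3(BJ)/def2-SVP puts this step's reaction energy too low: on the same geometries ωB97M-V/def2-TZVP gives -28.3 kcal/mol.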